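For the step `COC(=O)[C:9](C#N)=[N+:2]=[N-:5].CS[CH:8]=[CH2:7]>>COC(=O)[C@@:9]1(C#N)[N:2]=[N:5][C@H:8](SC)[CH2:7]1`, how far along its path does the saddle point lie, how does that go with the reaction energy inside the class of the step and from class to class, and does this step go with its class?

Two bonds have to be made, C9-C7 and N5-C8. C9-N2 drops to a single bond, and C7-C8 drops to a single bond. No bond between these atoms breaks outright. The step drawn here, read from left to right, is a 1,3-dipolar cycloaddition of a diazo compound to an alkene.

The diazo compound is `COC(=O)[C:9](C#N)=[N+:2]=[N-:5]`, and the alkene is `[CH2:7]=[CH:8]SC`. In the diazo compound, C9 is the carbon of the diazo group, and it holds no hydrogen. Beside N2 it bears two groups: a methyl ester, joined through its carbonyl carbon, and a cyano group, joined through its carbon. N2 is bonded to C9 and to N5 and carries the formal positive charge. N5 is the terminal nitrogen and carries the formal negative charge. In the alkene, C8 carries one hydrogen and a methylthio group, joined through sulfur, while C7 is a methylene end with two hydrogens and no other group.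

The labels pair the ends: C9 goes to the methylene end C7, and the terminal nitrogen N5 goes to the sulfur-bearing carbon C8. At the saddle point the reacting atoms C9, N2, N5, C8 and C7 form a ring of five atoms, and the ester carbonyl group lies s-cis to the reacting C9-N2 double bond.

In the product these same atoms are closed into a ring that runs C9, N2, N5, C8, C7 and back to C9. N2 and N5 stand joined by a double bond there, as they do in the diazo compound as drawn, and neither nitrogen carries a formal charge. C9 holds the ester group, the cyano group, N2 and C7, and it is a quaternary carbon and a stereocentre as drawn. C8 holds the methylthio group, one hydrogen, N5 and C7, and it too is a stereocentre as drawn. C7 is a methylene group between C9 and C8.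

Counted from the complex of the two partners, the energies are electronic, at B3LYP-D3(BJ)/def2-SVP in the gas phase; how far a bond has come is measured by the share made of its change in Wiberg bond order from end to end of the path. The barrier comes to 26.3 kcal/mol, the reaction energy to -13.7 kcal/mol. The saddle point in numbers: C9-C7 2.19 Å (bond order 0.37) and N5-C8 2.16 Å (bond order 0.36). 38%: so far, on the mean, the two forming bonds have come at the saddle point; over 657 steps of the class, computed alike, the median is 34%, and the middle eight tenths run from 27% to 39%: this step lies at the upper edge of that span, within a point of its end. These steps split at their median reaction energy, -23.3 kcal/mol: the more downhill half has its saddle points at a median of 32%, the other half at 37%: in this class the bonds have come less far at the saddle points of the more downhill steps; this step is of the less downhill half. Its class beside two others computed alike, in the order of their median reaction energies; each gives that median and the median of how far the bonds have come at the saddle points: 78 steps of the kind a Diels-Alder reaction with an alkyne as the dienophile: -54.9 kcal/mol, 29%; this step's own class, 657 steps: -23.3 kcal/mol, 34%; 90 steps of the kind a retro-Diels-Alder loss of an alkyne from a 7-oxanorbornadiene to a furan: +11.2 kcal/mol, 60%. Eight of ten or more of the steps of this step's class keep within 7 points of its median; allow for as much on a next step of the class; less far the more downhill that next step is. For steps of this kind the more reliable ωB97M-V/def2-TZVP puts the reaction energy about 8 kcal/mol lower than B3LYP-D3(BJ)/def2-SVP does, which would make it about -22 kcal/mol for this step. At ωB97M-V/def2-TZVP the median reaction energy for this step's class would be about -31 kcal/mol in place of -23.3 kcal/mol.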